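Start with the groups at the reacting atoms in this drawing: `[CH2:4]=[O+:3][O-:7].CO/[CH:1]=[CH:2]/C=O>>CO[C@H:1]1[CH2:4][O:3][O:7][C@@H:2]1C=O`. The step drawn here, read from left to right, is a 1,3-dipolar cycloaddition of a carbonyl oxide to an alkene. What does the left side hold? You have a carbonyl oxide whose carbon C4 carries two hydrogens and is joined to O3, which bears the positive charge; O7, bonded to O3, bears the negative charge. Its partner is a trans alkene: C1 carries a methoxy group and one hydrogen, and C2 carries a formyl group and one hydrogen. And the right side? You find one neutral molecule, a five-membered ring running C1, C4, O3, O7, C2 and closed back to C1. Which bonds are new? C4-C1 forms, and O7-C2 forms. What is gone? No atoms part, but C4-O3 drops to a single bond and C1-C2 drops to a single bond. The product is drawn with defined stereochemistry at C1 and at C2. Each reaction energy is taken between the separate, relaxed molecules of the two sides; all energies are electronic energies in the gas phase; both levels are run on one set of geometries, from B3LYP-D3(BJ)/def2-SVP. The reaction energy of this step is -55.3 kcal/mol at B3LYP-D3(BJ)/def2-SVP, -48.7 kcal/mol at B3LYP-D3(BJ)/def2-TZVP, a shift of +6.6 kcal/mol. For this class (241 counted steps), the median shift is +7.1 kcal/mol and eight of ten fall between +6.5 kcal/mol and +8.1 kcal/mol; this step is among those counted and lies inside that span. Given a further step of the class, the class's rule gives that step's reaction energy at B3LYP-D3(BJ)/def2-TZVP as the one at B3LYP-D3(BJ)/def2-SVP plus 7.1 kcal/mol, usually to within 1.0 kcal/mol, as far as that span reaches from the median; that margin is on the change of level alone. Applied to this step, the rule turns -55.3 kcal/mol into -48.2 kcal/mol (plus 7.1 kcal/mol), where B3LYP-D3(BJ)/def2-TZVP gives -48.7 kcal/mol, 0.5 kcal/mol away, inside the margin.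

How often such an estimate holds was counted on some computed cases of the class; for further cases it may hold less often.

On the same geometries the more reliable ωB97M-V/def2-TZVP gives this step a reaction energy of -61.0 kcal/mol.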